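The forecaster could see the drawn structures, the bonds that change, the level, the medium and the question, and it could see no number from the calculation, neither an energy nor a length. The step as drawn: `C/[N+:7]([CH2-:5])=[CH:9]\[C:8](C)=O.C[C:4]#[C:6]c1ccco1>>C[N:7]1[CH2:5][C:4](C)=[C:6](c2ccco2)[C@H:9]1[C:8](C)=O`

The step drawn here, read from left to right, is a 1,3-dipolar cycloaddition of an azomethine ylide to an alkyne.

Partner A is `[CH2-:5]/[N+:7](C)=[CH:9]/[C:8](C)=O`, which bears C5, N7, C8 and C9, and partner B is `C[C:4]#[C:6]c1ccco1`, which bears C4 and C6.

Reading the drawing atom by atom: N7 carries a methyl group and a formal plus charge, and it links C5, a methylene end with a formal minus charge, to C9. C9 holds one hydrogen and the acetyl group, whose carbonyl carbon is C8. In partner B, C4 bears a methyl group and C6 bears the furan ring. Two bonds form, C5-C4 and C9-C6. C6 and C4 are joined by a triple bond in partner B and by a double bond in the product, and N7-C9 drops from a double bond to a single bond. The product holds a five-membered ring with one nitrogen in it, and the acetyl group stays on that ring.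

From these structures alone the forecaster reasoned toward a barrier, two distances and the look of the transition state. It reasoned that the alkyne had no withdrawing group and that the ylide was stabilized. The pairing would then be electronically mediocre, and the forecaster expected the barrier to reflect that. The forecaster thought that C5 carried the larger share of the negative charge, and it judged that end to be the more nucleophilic one. The forecaster argued that the acetyl group on C9 would draw electron density away from that terminus. The furyl group on C6 should donate into the triple bond and push electron density toward C4. Both effects were expected to point the same way, with C5-C4 the considerably shorter of the two forming bonds at the transition state and C9-C6 the longer. The shorter bond should be somewhat advanced, and the longer one should be quite early. The forecaster concluded that the transition state on balance would be central.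

Now the calculation, starting with the distances. The saddle point here is the one with the acetyl carbonyl group s-cis to the N7-C9 double bond, and the optimised structure has C9-C6 at 2.66 Å at the transition state. The forecast of 2.60 Å for C9-C6 was 0.06 Å too short, which counts as a hit. The partner distance comes to C5-C4 at 2.23 Å. At the methylene end, the forecast of 2.20 Å for C5-C4 was 0.03 Å too short, which counts as a hit. For scale, the finished ring carries C9-C6 at 1.52 Å at the product end of the path and C5-C4 at 1.50 Å.

Then the electrons. Charges are IAO charges and bond orders are Wiberg bond orders in the IAO basis, at B3LYP-D3(BJ)/def2-SVP. How far have the new bonds come? The saddle point has C9-C6 with a bond order of 0.15 at the transition state and C5-C4 with a bond order of 0.30. C9-C6 has made 16% of its change in bond order, and C5-C4 has made 29% of its change in bond order. On average the two forming bonds stand at 22% of their change in bond order. The same structure has C6-C4 with a bond order of 2.43, C9-C8 with a bond order of 1.16 and C5-N7 with a bond order of 1.36. The timing of the pair carries a synchronicity of 0.69 at the transition state. The path runs in one stage, and along the path C9-C6 lags behind C5-C4. As to the look of the saddle point, the blind forecast that the transition state would be central does not hold: the transition state is early.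

Charge moves between the partners as well: partner A has given up 0.11 e of charge at the transition state, and partner B has taken up 0.11 e of charge at the transition state. For the separate partners, the frontier orbitals give a gap of 4.6 eV from the HOMO of partner A to the LUMO of partner B at B3LYP-D3(BJ)/def2-SVP and a gap of 4.4 eV from the HOMO of partner B to the LUMO of partner A at B3LYP-D3(BJ)/def2-SVP.

Energies come last. Unless something else is named, barriers are counted from the complex of the two partners and given in electronic energy, in the gas phase, at ωB97M-V/def2-TZVP//B3LYP-D3(BJ)/def2-SVP. Over the whole path the calculation arrives at a reaction energy of -66.6 kcal/mol in electronic energy between the minima at the two ends of the path at ωB97M-V/def2-TZVP//B3LYP-D3(BJ)/def2-SVP in the gas phase. Bending the partners into their saddle-point shapes has a price: the electronic distortion energy of partner B at B3LYP-D3(BJ)/def2-SVP in the gas phase, 9.3 kcal/mol, is larger than that of partner A, 7.1 kcal/mol. Against that price stands an electronic interaction energy of -15.5 kcal/mol between the two distorted partners at the transition state at B3LYP-D3(BJ)/def2-SVP in the gas phase. And the height of the step? One set of structures, the saddle point and the minima on both sides as optimised at B3LYP-D3(BJ)/def2-SVP, gives a barrier in electronic energy above the complex of the two partners in the gas phase of 9.8 kcal/mol at B3LYP-D3(BJ)/def2-SVP, 10.6 kcal/mol at B3LYP-D3(BJ)/def2-TZVP, 11.1 kcal/mol at M06-2X/6-311+G(d,p), 11.6 kcal/mol at M06-2X/def2-TZVP and 11.4 kcal/mol at ωB97M-V/def2-TZVP. The blind forecast of 16.5 kcal/mol for the barrier in electronic energy above the complex of the two partners at ωB97M-V/def2-TZVP//B3LYP-D3(BJ)/def2-SVP in the gas phase was 5.1 kcal/mol too high.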